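Take the drawing and look at what sits on the reacting atoms: `[CH:1]#[N+:9][O-:4].COC(=O)[C:7]#[N:8]>>COC(=O)[c:7]1[o:4][n:9][cH:1][n:8]1`. The step drawn here, read from left to right, is a 1,3-dipolar cycloaddition of a nitrile oxide to a nitrile.

What do you find on the left? The nitrile oxide is a chain of three heavy atoms, C1, N9 and O4. Its carbon end, C1, bears one hydrogen and no other group. C1 is triple-bonded to N9, the middle atom, which carries the formal positive charge. O4, at the other end of the chain, carries the formal negative charge and is single-bonded to N9.

And the partner? The nitrile is also small: C7 is triple-bonded to N8, and N8 is a terminal atom with no group on it. C7 carries the ester group, joined through its carbonyl carbon, with a methyl group on the single-bonded oxygen of the ester. That ester group is the one substituent in the whole reaction, and it is directly bonded to a reacting atom. Its own atoms keep all their bonds from left to right.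

Which atoms pair up? Read the labels on the right-hand side. The carbon of the nitrile oxide pairs with the nitrogen of the nitrile, and C1-N8 forms. The oxygen pairs with the nitrile carbon, and O4-C7 forms. What becomes of the two triple bonds? Write the product with alternating bonds and you can read it off: C1-N9 drops to a double bond, and N8-C7 drops to a double bond. N9-O4 is drawn as a single bond on both sides of the arrow, and the formal charges are gone from the product as drawn.

What is new on the right is a five-membered ring of O4, N9, C1, N8 and C7, in which C1 still bears its hydrogen and C7 its ester group.

In this class two molecules meet at the saddle point; level, geometries and harmonic frequencies: B3LYP-D3(BJ)/def2-SVP; ideal gases, 298.15 K, 1 atm each; barriers count from the separated molecules.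

Added here are the changes in zero-point energy and thermal enthalpy and the entropy term, which is minus the temperature times the change in entropy.

In electronic energy 10.4 kcal/mol, in free energy 22.2 kcal/mol: this reaction's correction comes to +11.8 kcal/mol.

By itself the entropy term is +11.4 kcal/mol: two molecules that moved freely are one unit at the saddle point, and that motion is now vibration.

Four in five of 56 counted reactions of the class show a correction from +11.7 kcal/mol to +13.6 kcal/mol, median +12.7 kcal/mol; here it lies inside that range.

Among these reactions a correction of +12.7 kcal/mol brought the electronic barrier to the one in free energy, within a margin of 1.0 kcal/mol, in at least four cases in five.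

This reaction's own sum, 23.1 kcal/mol, misses the computed 22.2 kcal/mol by 0.9 kcal/mol: inside the margin.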